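`COC(OC)[CH2:4][C:5]Cl`

Look at H4-C4 and H4-C5 in `COC(OC)[CH2:4][C:5]Cl>>COC(OC)/[CH:4]=[CH:5]/Cl`: which of these two has to be broken, and which has to be made? The step drawn here, read from left to right, is a 1,2-shift of hydrogen in a singlet carbene. What do you have on the left? You have one neutral molecule, an acetal: its central carbon bears two methoxy groups and is joined to C4, and at the end of the chain stands C5, the carbene carbon, which bears a chlorine. And C4? It is a methylene carbon, and H4 is one of its two hydrogens. On the right you again have one neutral molecule, a chlorinated alkene with the acetal carbon on C4. Now you can answer the question: H4-C4 is lost, and H4-C5 is the new bond, in the same step. C4-C5 rises to a double bond. Which alkene is drawn? It is the trans one: the chlorine and the acetal carbon stand on opposite sides of C4-C5. Each reaction energy is the difference between the reactant and the product, each at its lowest located minimum: what the product side has, less what the reactant side has; a single level serves throughout, B3LYP-D3(BJ)/def2-SVP in the gas phase, for geometries and harmonic frequencies too; throughout this class one molecule becomes another. In electronic energy the reaction energy is -61.9 kcal/mol, with zero-point energy -60.5 kcal/mol: this step's correction comes to +1.4 kcal/mol. Zero-point energy is what vibrations hold even at absolute zero; no molecule is gained or lost here, so the correction reflects stiffer or softer vibrations, not more or fewer of them. Whatever the class, over 14,077 computed steps in which one molecule becomes another, the largest with 26 non-hydrogen atoms, the correction has a median of 0.0 kcal/mol, and four in five lie between -0.9 kcal/mol and +1.8 kcal/mol; so a step of no known class is estimated by its electronic reaction energy unchanged, with 1.8 kcal/mol as the margin. Among 117 counted steps of this class the median correction is +1.6 kcal/mol; +0.8 kcal/mol to +2.0 kcal/mol holds four in five; this step lies inside that range. The class's rule gives a further step's reaction energy with zero-point energy as its electronic reaction energy plus 1.6 kcal/mol, give or take 0.8 kcal/mol (how far that range reaches from its median); neither margin says how accurate a reaction energy is at this level: each measures the spread of the correction. Worked on this step, the rule by the count of molecules keeps -61.9 kcal/mol; computed: -60.5 kcal/mol; 1.4 kcal/mol apart, inside the count's margin of 1.8 kcal/mol. Worked with the class's median, -61.9 kcal/mol plus 1.6 kcal/mol comes to -60.3 kcal/mol, 0.2 kcal/mol from the computed -60.5 kcal/mol, inside the class's margin of 0.8 kcal/mol; the nearer estimate is the class's.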